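`C[SiH2:8][CH2:2]/[CH:7]=[CH:3]/c1ccc(F)cc1>>C[SiH2:8][C@H:3](c1ccc(F)cc1)[CH:7]=[CH2:2]`

`C[SiH2:8][CH2:2]/[CH:7]=[CH:3]/C(F)(F)F>>C[SiH2:8][C@@H:3](C(F)(F)F)[CH:7]=[CH2:2]`

One class holds both reactions shown: taken from left to right as drawn, either one is a 1,3-silyl shift of an allylsilane.

The single change between the two structures is the group on C3: a 4-fluorophenyl group in the 4-fluorophenyl member, a trifluoromethyl group in the trifluoromethyl member. Left-hand side, in both: a silicon atom, Si8, bearing a methyl group and two hydrogens, is bonded to the methylene carbon C2; C2 is bonded to C7, and C7 is double-bonded to C3, which carries a hydrogen and the group. Right-hand side, in both: Si8 is bonded to C3, and C7 is double-bonded to C2, now a terminal methylene end. Note for later: Si8-C3 forms and Si8-C2 breaks. C2-C7 rises to a double bond, and C7-C3 drops to a single bond. The group is on C3 on each side, right on an atom whose bonds change. On the left, C3 is one end of the alkene, with C7 and C2 lying between it and Si8. On the right, the group and Si8 are neighbours on C3, and C3 is a stereocentre as drawn, with four different substituents.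

The same structures, those optimised at B3LYP-D3(BJ)/def2-SVP, are used at both levels; for both members the reaction energy is taken between the reactant and the product, each at its lowest located minimum, right-hand side less left-hand side; the reaction energies compared are electronic ones, for the gas phase; lower means more negative or less positive, and a lower member is named only where the two differ by more than 1.0 kcal/mol.

Taken at B3LYP-D3(BJ)/def2-SVP, the reaction energy is 6.2 kcal/mol in the 4-fluorophenyl member's case and 1.2 kcal/mol in the trifluoromethyl member's; the two differ by 5.0 kcal/mol, with the trifluoromethyl member the lower.

The reaction energies at ωB97M-V/def2-TZVP are 4.2 kcal/mol (the 4-fluorophenyl member) and 1.0 kcal/mol (the trifluoromethyl member); the two differ by 3.2 kcal/mol, with the trifluoromethyl member the lower.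

The trifluoromethyl member's reaction energy less the 4-fluorophenyl member's equals the energy of an exchange on paper, in which the trifluoromethyl member's reaction runs forwards and the 4-fluorophenyl member's backwards.

As the level changes, the 4-fluorophenyl member's reaction energy shifts by -2.0 kcal/mol, the trifluoromethyl member's by -0.2 kcal/mol: the difference goes from -5.0 kcal/mol to -3.2 kcal/mol, a change of 1.8 kcal/mol.

Within the class (245 counted pairs from 186 reactions), 0.6 kcal/mol is the median size of a difference's change, 0.8 kcal/mol that of a reaction energy's shift; in eight pairs out of ten the change is 1.6 kcal/mol or less; of 137 pairs with a lower member at B3LYP-D3(BJ)/def2-SVP, that member is still the lower at ωB97M-V/def2-TZVP in 94, the other one in none, and the call is too close in 43; this pair is part of that count.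

For a pair of the class that was not counted, carry the difference at B3LYP-D3(BJ)/def2-SVP over unchanged; eight times out of ten the difference at ωB97M-V/def2-TZVP lies within 1.6 kcal/mol of that; the ranking is kept in 94 of 137 ranked pairs; single reaction energies are shifted more, but less than twice as much: 0.8 kcal/mol against 0.6 kcal/mol in the median; the counts compare one setting with the other and give no verdict on either level.

Carried over unchanged, this pair's difference would be off by 1.8 kcal/mol, outside the 1.6 kcal/mol allowed; the ranking is the same both times: the trifluoromethyl member lies lower at B3LYP-D3(BJ)/def2-SVP and at ωB97M-V/def2-TZVP.

How often such an estimate holds was counted on some computed cases of the class; for further cases it may hold less often.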